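How high is the barrier for `Clc1ccc([N:9]=[N+:8]=[N-:4])cc1.CC[C:6]#[CH:2]>>CC[c:6]1[n:9](-c2ccc(Cl)cc2)[n:8][n:4][cH:2]1`, and what does its transition state look like?

The forecaster thought that neither molecule carried an activating group, and it reasoned that the reaction would get no help from either orbital interaction. Let us look at what the drawing holds.

The step drawn here, read from left to right, is a 1,3-dipolar cycloaddition of an azide to an alkyne.

Partner A is `[N-:4]=[N+:8]=[N:9]c1ccc(Cl)cc1`, which bears N4, N8 and N9, and partner B is `[CH:2]#[C:6]CC`, which bears C2 and C6.

Read the labels along the two molecules. N9 carries the chlorophenyl ring, N8 stands in the middle of the azide chain and N4 stands at its end. C6 carries the ethyl group, and C2 is the terminal carbon with its hydrogen. Two bonds form, N9-C6 and N4-C2. The product `CCc1cnnn1-c1ccc(Cl)cc1` holds a ring of five atoms, with the ethyl group on the carbon next to the nitrogen bearing the chlorophenyl ring.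

The forecaster expected an added penalty in the free-energy barrier for organising the two molecules into one structure. It expected N9-C6 to be the longer forming bond, because the aryl and ethyl groups would meet there. The forecaster reasoned that N4-C2 would be the shorter one, at the terminal carbon. The forecaster judged that the transition state would be central, since the alkyne would have to bend and the azide would have to lose its linearity.

Now to the calculation. Take the new bond at the aryl nitrogen, where the optimised saddle point has N9-C6 measuring 2.28 Å at the transition state. The forecast of 2.30 Å for N9-C6 proved 0.02 Å too long, which counts as a hit. The other new bond, at the terminal carbon, appears with N4-C2 measuring 2.09 Å. The forecast of 2.15 Å for N4-C2 proved 0.06 Å too long, which counts as a hit. The finished ring gives the scale, with N9-C6 measuring 1.37 Å at the product end of the path and N4-C2 measuring 1.36 Å.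

Lengths alone tell us only part of the story, so we add a second measure: the bond orders are of Wiberg's kind, in the IAO basis and the charges are IAO charges, at B3LYP-D3(BJ)/def2-SVP. In this measure the forming bonds show a bond order of 0.24 for N9-C6 at the transition state and a bond order of 0.34 for N4-C2. The azide chain and the alkyne have their say too, with a bond order of 1.41 for N9-N8, a bond order of 2.10 for N8-N4 and a bond order of 2.52 for C6-C2. N9-C6 has covered 19% of the way to its product bond order, and N4-C2 has covered 25% of the way to its product bond order. The two forming bonds have made 22% of their change in bond order on average. The pair of forming bonds reaches a synchronicity of 0.86 at the transition state. The blind forecast that the transition state would be central does not hold: the transition state is early. Along the path the bonds change in one stage.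

Now for the cost of reaching that structure. Unless the sentence names something else, read every energy as free energy (low modes after Grimme, 1 atm) at ωB97M-V/def2-TZVP on geometries from B3LYP-D3(BJ)/def2-SVP in the gas phase and every barrier as measured from the complex of the two partners. Distortion comes into it first: the electronic distortion energy of partner B at B3LYP-D3(BJ)/def2-SVP in the gas phase, 7.9 kcal/mol, is smaller than that of partner A, 19.5 kcal/mol.

The orbitals of the separated molecules belong to this account as well, and across the two partners, the gap from the HOMO of partner A to the LUMO of partner B at B3LYP-D3(BJ)/def2-SVP, 7.4 eV, is larger than the gap from the HOMO of partner B to the LUMO of partner A at B3LYP-D3(BJ)/def2-SVP, 6.0 eV. As for the flow of charge at the saddle point, partner B has given up 0.06 e of charge at the transition state, and partner A has taken up 0.06 e of charge at the transition state.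

Across the whole path the calculation places a -59.0 kcal/mol reaction energy at ωB97M-V/def2-TZVP//B3LYP-D3(BJ)/def2-SVP in the gas phase, in free energy (low modes after Grimme, 1 atm), between the minima at the two ends of the path.

For the barrier itself, keeping the structures of the saddle point and of the minima on both sides as B3LYP-D3(BJ)/def2-SVP gave them, the barrier in free energy (low modes after Grimme, 1 atm) above the complex of the two partners in the gas phase is 21.1 kcal/mol at B3LYP-D3(BJ)/def2-SVP, 27.0 kcal/mol at M06-2X/6-311+G(d,p), 24.6 kcal/mol at M06-2X/6-31G(d), 27.5 kcal/mol at ωB97X-D/def2-TZVP and 25.9 kcal/mol at ωB97M-V/def2-TZVP. The blind forecast of 29.5 kcal/mol for the barrier in free energy (low modes after Grimme, 1 atm) above the complex of the two partners at ωB97M-V/def2-TZVP//B3LYP-D3(BJ)/def2-SVP in the gas phase proved 3.6 kcal/mol too high.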